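The groups on and next to the reacting atoms can be read straight off the drawing: `[CH3:9][OH:7].Cc1cccc(/[CH:5]=[N:1]/C)c1>>[CH2:9]=[O:7].Cc1cccc([CH2:5][NH:1]C)c1`. As drawn, from left to right, this step is an uncatalysed transfer of two hydrogens from an alcohol to an imine.

The alcohol is methanol, `[CH3:9][OH:7]`. C9 carries three hydrogens, H9 among them, and is joined to O7, which carries H7. Beyond O7, C9 bears hydrogens alone, with no carbon group on it. The imine is `C/[N:1]=[CH:5]/c1cccc(C)c1`, with a double bond between C5 and N1. C5 bears one hydrogen and a benzene ring. That ring has a methyl group at the meta position, counted from the ring carbon that holds C5, and this methyl group is bonded to neither C5 nor N1. N1 bears a second methyl group and, as drawn, no hydrogen. Neither molecule carries a formal charge, and the equation shows no catalyst or third species.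

Both hydrogens that change partners sit on the alcohol, on neighbouring atoms: H9 on C9 and H7 on O7. They leave one bonded pair of atoms, C9 and O7, and end on another bonded pair, C5 and N1. On the alcohol side, H9-C9 breaks and O7-H7 breaks. On the imine side, H9-C5 forms and H7-N1 forms. So the hydrogen taken from carbon ends on carbon, and the hydrogen taken from oxygen ends on nitrogen. C9-O7 rises to a double bond, and C5-N1 drops to a single bond. The two further hydrogens on C9 keep their bonds.

The products are formaldehyde, `[CH2:9]=[O:7]`, and the secondary amine `C[NH:1][CH2:5]c1cccc(C)c1`. C9 now bears two hydrogens and O7 none; C5 bears two hydrogens and the ring; N1 bears one hydrogen, its methyl group and C5.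

Both barriers count from the separated molecules, at B3LYP-D3(BJ)/def2-SVP, with geometries and harmonic frequencies of that level, as ideal gases at 298.15 K and 1 atm each; in this class two molecules meet at the saddle point. A Gibbs free energy of activation adds to the electronic barrier the changes in zero-point energy, thermal enthalpy and, times minus the temperature, entropy. 20.9 kcal/mol in electronic energy, 30.2 kcal/mol in free energy: a correction of +9.3 kcal/mol. By itself the entropy term is +11.6 kcal/mol: two molecules that moved freely are one unit at the saddle point, and that motion is now vibration. 76 reactions of the class are counted: their median correction is +10.6 kcal/mol, and four of five run from +10.0 kcal/mol to +12.3 kcal/mol; here it lies under that range. Among these reactions a correction of +10.6 kcal/mol brought the electronic barrier to the one in free energy, within a margin of 1.7 kcal/mol, in at least four cases in five. 20.9 kcal/mol plus 10.6 kcal/mol makes 31.5 kcal/mol; computed: 30.2 kcal/mol; the gap, 1.3 kcal/mol, lies inside the margin; the margin is the longer of that range's two sides from the median, so a reaction beyond the end nearer the median can still lie inside it. This step's electronic barrier is better taken from ωB97M-V/def2-TZVP, which on the same geometries gives 31.1 kcal/mol.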